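`COC(=O)O[CH:6]=[CH2:1].CC(C)[C:8](=[O:10])[O:9][OH:4]>>COC(=O)O[C@H:6]1[CH2:1][O:4]1.CC(C)[C:8]([OH:10])=[O:9]`

`COC(=O)O[CH:6]=[CH2:1].Clc1ccc([C:8](=[O:10])[O:9][OH:4])cc1>>COC(=O)O[C@H:6]1[CH2:1][O:4]1.Clc1ccc([C:8]([OH:10])=[O:9])cc1`

One class holds both reactions shown: taken from left to right as drawn, either one is an epoxidation of an alkene by a peracid (the Prilezhaev reaction).

The alkene on the left-hand side and the epoxide on the right-hand side are the same in the isopropyl member and the 4-chlorophenyl member. In that alkene, C6 bears an oxygen of the methyl carbonate group, and C1 is the terminal methylene carbon. Its partner on the left-hand side is a peracid, in which C8 has a double bond to O10 and a single bond to O9, O9 is bonded to O4, and O4 is bonded to H4. The right-hand side of each reaction holds the epoxide and a carboxylic acid. The epoxide is a three-membered ring of two carbons and one oxygen. In both members the right-hand side has three bonds that the left-hand side lacks: C1-O4 and C6-O4, which close the ring, and H4-O10 in the acid. O4-O9 and O4-H4 are gone. C1-C6 drops to a single bond, C8-O10 drops to a single bond, and O9-C8 rises to a double bond. The one group that is changed stands on C8 on both sides: an isopropyl group, bonded through its central carbon, in the isopropyl member, and a 4-chlorophenyl group, bonded through a ring carbon, in the 4-chlorophenyl member. C8 is itself an atom whose bonds change, so the group sits directly on the reacting centre. The chlorine stands further off, on the ring carbon opposite the one bonded to C8.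

Which member has the lower, that is the more negative, reaction energy is said only for differences above 1.0 kcal/mol; gas phase and electronic energy are common to the four reaction energies; one definition serves both members: right-hand side less left-hand side, taken between the separate, relaxed molecules of the two sides; the same structures, those optimised at B3LYP-D3(BJ)/def2-SVP, are used at both levels.

For the reaction energy at B3LYP/def2-SVP the calculation returns -48.2 kcal/mol for the isopropyl member and -49.3 kcal/mol for the 4-chlorophenyl member; the 4-chlorophenyl member's reaction energy is the lower of the two, by 1.1 kcal/mol.

At B3LYP-D3(BJ)/def2-SVP the isopropyl member shows a reaction energy of -48.0 kcal/mol, the 4-chlorophenyl member one of -49.1 kcal/mol, so that the 4-chlorophenyl member lies 1.1 kcal/mol lower.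

The 4-chlorophenyl member's reaction energy less the isopropyl member's equals the energy of an exchange on paper, in which the 4-chlorophenyl member's reaction runs forwards and the isopropyl member's backwards.

From B3LYP/def2-SVP to B3LYP-D3(BJ)/def2-SVP, +0.2 kcal/mol is the shift of the isopropyl member's reaction energy and +0.2 kcal/mol that of the 4-chlorophenyl member's: the difference stays at -1.1 kcal/mol, the same to the tenth.

Within the class (570 counted pairs from 412 reactions), this change of level shifts a reaction energy by 0.1 kcal/mol and the difference within a pair by 0.1 kcal/mol, median sizes; in eight pairs out of ten the difference changes by at most 0.2 kcal/mol; a lower member can be named at B3LYP/def2-SVP in 315 pairs: at B3LYP-D3(BJ)/def2-SVP the same member is lower in 309, the other in none, and the call is too close in 6; this pair is part of that count.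

In the case of one more pair from this class, take the difference as it stands at B3LYP/def2-SVP and use that value at B3LYP-D3(BJ)/def2-SVP: eight pairs out of ten stay within 0.2 kcal/mol; the ranking is kept in 309 of 315 ranked pairs; in this class one reaction energy alone shifts no more than a difference changes: 0.1 kcal/mol against 0.1 kcal/mol in the median; the counts compare one setting with the other and give no verdict on either level.

In this pair the difference is the same to the tenth at both settings, within the rule's 0.2 kcal/mol; the ranking is the same both times: the 4-chlorophenyl member lies lower at B3LYP/def2-SVP and at B3LYP-D3(BJ)/def2-SVP.

How often such an estimate holds was counted on some computed cases of the class; for further cases it may hold less often.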